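Which bonds have to be made and broken in `COC[CH2:1][OH:3].C1C[C:5](=[O:7])C1>>COC[CH:1]=[O:3].C1C[CH:5]([OH:7])C1`, and what sits at the atoms that carry them?

The step drawn here, read from left to right, is an uncatalysed transfer of two hydrogens from an alcohol to a carbonyl group.

Start with the bonds to be made: H1-C5 forms and H3-O7 forms. The two that are lost stand on the alcohol: H1-C1 breaks and O3-H3 breaks. That alcohol is methoxyethanol. Its reacting end is C1, which bears O3, H1, one further hydrogen and a methylene group, and that methylene group carries the methoxy oxygen. H3 is the hydroxyl hydrogen on O3. The partner is cyclobutanone, a four-membered ring of carbons. C5 is its carbonyl carbon, joined to O7 and to two ring methylene groups. On the alcohol side, C1-O3 rises to a double bond. The product there is methoxyacetaldehyde, whose aldehyde carbon C1 bears one hydrogen. On the ring side, C5-O7 drops to a single bond. The product there is cyclobutanol, with the former H1 on C5 and the former H3 on O7.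

Every barrier here is an electronic energy at B3LYP-D3(BJ)/def2-SVP; barriers are heights above the separated molecules; nothing was optimised in a solvent model: the gas-phase geometries are kept, and the energy in such a model is computed on them as they are. This step's barrier stands at 25.2 kcal/mol in a conductor-like polarizable continuum model of acetonitrile and at 25.0 kcal/mol in the SMD (solvation model based on density) continuum model of acetonitrile; the shift with the change of model is -0.2 kcal/mol. Taking the 249 counted steps of the class together, this change of model moves the barrier by -0.8 kcal/mol in the median; -1.0 kcal/mol to -0.5 kcal/mol covers eight of ten steps; this step is one of the counted; it lies above that span. When a further step of the class is taken up, take 0.8 kcal/mol off the value in the conductor-like model of acetonitrile, and the result estimates that step's barrier in the SMD model of acetonitrile; the margin on that is 0.3 kcal/mol, the span's greatest distance from the median; no error of a continuum model is in that margin, only the spread of the shift. For the step at hand, 25.2 kcal/mol less 0.8 kcal/mol gives 24.4 kcal/mol; in the SMD model of acetonitrile the calculation finds 25.0 kcal/mol, so that 0.6 kcal/mol lies between the two, outside the margin; without the 0.8 kcal/mol of the rule the gap is 0.2 kcal/mol, the smaller of the two: here the 0.8 kcal/mol takes the estimate further off. On the same geometries the more reliable ωB97M-V/def2-TZVP puts this step's gas-phase barrier 8.8 kcal/mol higher than B3LYP-D3(BJ)/def2-SVP does.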